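Note to self, read the drawing before anything else: `CC[CH:4]=[N+:2]=[N-:7].COC(=O)[C:1]#[N:6]>>CC[C@H:4]1[N:2]=[N:7][N:6]=[C:1]1C(=O)OC`. On the left, C4 carries an ethyl group and one hydrogen and is double-bonded to N2; N2 bears the formal plus charge and N7, at the end of the chain, the formal minus. In the second molecule C1 carries the methyl ester group and is triply bonded to N6. The step drawn here, read from left to right, is a 1,3-dipolar cycloaddition of a diazo compound to a cyano group. Partner A is `CC[CH:4]=[N+:2]=[N-:7]`, which bears N2, C4 and N7, and partner B is `COC(=O)[C:1]#[N:6]`, which bears C1 and N6.

Two bonds have to form, C4-C1 and N7-N6, so C4, N2, N7, N6 and C1 close into a ring of five atoms. As drawn, C4-N2 drops to a single bond and C1-N6 drops to a double bond. Open questions for me: do the two new bonds change in one stage or in two, which one comes first, and which partner gives electrons?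

Start with the geometry. The optimised geometry has lengths of 2.02 Å for C4-C1 and 2.45 Å for N7-N6 at the transition state. The closed ring has C4-C1 measuring 1.50 Å at the product end of the path and N7-N6 measuring 1.47 Å. How far has each bond come? Charges are IAO charges and bond orders are Wiberg bond orders in the IAO basis, at B3LYP-D3(BJ)/def2-SVP. Here the structure has a bond order of 0.40 for C4-C1 at the transition state and a bond order of 0.22 for N7-N6. Put as progress, C4-C1 has made 40% of its change in bond order, and N7-N6 has made 21% of its change in bond order. On the sequence, along the path C4-C1 changes before N7-N6, and along the path the bonds change in one stage. As for the position on the path, the two forming bonds have made 30% of their change in bond order on average at the transition state, and the transition state is early.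

Now the electrons. Which partner gives them up? Partner A has given up 0.27 e of charge at the transition state, and partner B has taken up 0.27 e of charge at the transition state. On the orbital side, the gap from the HOMO of partner A to the LUMO of partner B at B3LYP-D3(BJ)/def2-SVP, 3.6 eV, is smaller than the gap from the HOMO of partner B to the LUMO of partner A at B3LYP-D3(BJ)/def2-SVP, 7.7 eV.

How high is the climb? Energies are given in free energy (low modes after Grimme, 1 atm) at ωB97M-V/def2-TZVP//B3LYP-D3(BJ)/def2-SVP in the gas phase and a barrier is counted from the separated molecules, unless something else is named. The calculation has a barrier that comes to 24.3 kcal/mol above the separated molecules, in free energy (low modes after Grimme, 1 atm) at ωB97M-V/def2-TZVP//B3LYP-D3(BJ)/def2-SVP in the gas phase. What does it cost to bend each partner into shape, and what comes back from their contact? The 15.4 kcal/mol of electronic energy to distort partner A, the 13.6 kcal/mol of electronic energy to distort partner B and the electronic interaction energy of -22.5 kcal/mol between them add up to the barrier of 6.5 kcal/mol in electronic energy above the separated molecules at B3LYP-D3(BJ)/def2-SVP in the gas phase. Where does the step end? For the whole step the calculation arrives at a reaction energy of -6.2 kcal/mol between the separate, relaxed molecules of the two sides, in free energy (low modes after Grimme, 1 atm) at ωB97M-V/def2-TZVP//B3LYP-D3(BJ)/def2-SVP in the gas phase.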